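The case under review is `CC(C)(C)[CH2:1][N:3]1[CH2:7][C@@H:6]([C:2]2=NCCN2)[N:8]([CH2:4]C(C)(C)C)[CH2:5][CH2:9]1`. From the tert-butyl end of the drawing, the walk passes through the methylene C1 to the ring nitrogen N3. From N3 the ring runs through C7 to C6, which carries the imidazoline through its carbon C2, and on to N8, which carries a further neopentyl group through C4. It then returns through C5 and C9 to N3. The moving part is the ring itself, the chain C9-C5-N8-C6-C7-N3. The motion is a piperazine ring passing out of its chair. C4 on N8 is equatorial, C2 on C6 is axial and C1 on N3 is equatorial in the starting chair. The path starts from this chair, which need not be the lower one. A chair stands at the start and a twist-boat at the end. The origin of geometries and energies is a neural network potential named OrbMol v2.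

The forecaster judged the starting chair fairly comfortable, with both neopentyl groups pointing away from the ring and the imidazoline on C6 avoiding a crowded gauche contact with its neighbour on N8 at little axial cost, but was mistaken about that contact, since an axial group is still gauche to an equatorial neighbour. Leaving the chair was expected to cost about what it costs in a simple ring of this kind, the eclipsing at the half-chair-like transition state being eased by nitrogens that could flatten or invert and whose lone pairs eclipsed cheaply. The forecaster added a little for the crowded C6-N8 bond, which carried both the imidazoline and a neopentyl group through eclipsing. In the twist-boat, the forecaster reasoned, the axial strain at C6 was relieved. Against that, the staggering of the chair and any weak hydrogen bond were lost, and the neopentyl on N8 moved toward the imidazoline. These effects seemed roughly to cancel, leaving the usual twist-boat penalty or perhaps slightly under it.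

The measure is gas-phase electronic energy, from the first minimum. The path requires a climb of 12.5 kcal/mol to the saddle point. The barrier comes from one starting conformer. The guess of 10.8 kcal/mol for the barrier turned out 1.7 kcal/mol too low. The end lies 9.9 kcal/mol above the start. The guess for the end minus the start, 5.8 kcal/mol, lay 4.1 kcal/mol too low. The twist-boat is held by a return barrier of 2.6 kcal/mol. The potential mimics ωB97M-V in def2-TZVPD. The ring geometry follows the same path in its own terms. In the chair the ring's puckering amplitude is 0.57 Å, at the saddle point 0.59 Å, in the twist-boat 0.73 Å. The ring nitrogens go separate ways along it. The angle sum at N3 goes from about 335° in the chair to 351° at the transition state and to about 340° in the twist-boat. The sum of the three bond angles at N8 goes from about 345° in the chair to 342° in the transition state and to about 355° in the twist-boat. The step ends short of the inverted chair, which was not computed.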